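I start with the drawing: `C[C:3](=[O:5])[C:4](C(F)(F)F)=[C:1]=[O:10].C[C:9]#[C:8]C>>C[c:3]1[o:5][c:9](C)[c:8](C)[c:1](=[O:10])[c:4]1C(F)(F)F`. C3 carries a methyl group and is double-bonded to O5. C4 carries the trifluoromethyl group and sits between C3 and C1. C1 is the central carbon of the ketene, and O10 stands on it. On the other side, C8 and C9 are the two alkyne carbons, and each carries a methyl group. Two bonds form: O5-C9 and C1-C8. The product ring has six members. O10 stays outside the ring, on C1.

The step drawn here, read from left to right, is a [4+2] cycloaddition of an alpha-oxoketene with an alkyne to a 4H-pyran-4-one.

What should the climb look like from these structures? The forecaster reasoned that the trifluoromethyl group on C4 would pull density out of the four-atom fragment. It thought that C1 would become a hard electrophilic center. It judged that the methyl groups on C8 and C9 would give the alkyne only modest help. The forecaster concluded that the barrier should stay moderate. The forecaster argued that two pi bonds would give way to two new sigma bonds. It expected the conjugated product ring to gain a great deal of stabilization.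

Now I need a real number. Barriers are counted from the complex of the two partners; unless something else is named they are given in electronic energy, in the gas phase, at ωB97M-V/def2-TZVP//B3LYP-D3(BJ)/def2-SVP. The calculation places the saddle point at a barrier in electronic energy above the complex of the two partners at ωB97M-V/def2-TZVP//B3LYP-D3(BJ)/def2-SVP in the gas phase that comes to 24.7 kcal/mol. The blind forecast of 22.0 kcal/mol for the barrier in electronic energy above the complex of the two partners at ωB97M-V/def2-TZVP//B3LYP-D3(BJ)/def2-SVP in the gas phase was 2.7 kcal/mol too low.

I commit to that as my baseline and go through the kinds of energy one at a time. Going from electronic energy to electronic energy with zero-point energy at B3LYP-D3(BJ)/def2-SVP in the gas phase moves the barrier, counted from the complex of the two partners, by 0.3 kcal/mol, which counts as about the same. That leaves me with a barrier in electronic energy with zero-point energy above the complex of the two partners at ωB97M-V/def2-TZVP//B3LYP-D3(BJ)/def2-SVP in the gas phase that comes to 25.0 kcal/mol.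

Enthalpy is my next stop. Going from electronic energy to enthalpy at B3LYP-D3(BJ)/def2-SVP in the gas phase moves the barrier, counted from the complex of the two partners, by 0.9 kcal/mol, which counts as about the same. I write down a barrier in enthalpy above the complex of the two partners at ωB97M-V/def2-TZVP//B3LYP-D3(BJ)/def2-SVP in the gas phase that comes to 23.8 kcal/mol.

Then I turn to free energy. The free energy of activation is the Gibbs energy of the saddle point minus that of the starting minimum, at a given temperature and standard state. I begin with the harmonic treatment. Going from electronic energy to free energy (harmonic, 1 atm) at B3LYP-D3(BJ)/def2-SVP in the gas phase raises the barrier, counted from the complex of the two partners, by 3.4 kcal/mol. My entry is a barrier in free energy (harmonic, 1 atm) above the complex of the two partners at ωB97M-V/def2-TZVP//B3LYP-D3(BJ)/def2-SVP in the gas phase that comes to 28.1 kcal/mol.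

The low modes get their own treatment now. Going from electronic energy to free energy (low modes after Grimme, 1 atm) at B3LYP-D3(BJ)/def2-SVP in the gas phase raises the barrier, counted from the complex of the two partners, by 2.2 kcal/mol. I note a barrier in free energy (low modes after Grimme, 1 atm) above the complex of the two partners at ωB97M-V/def2-TZVP//B3LYP-D3(BJ)/def2-SVP in the gas phase that comes to 26.9 kcal/mol.

One setting remains, the standard state. For the harmonic case I have a barrier in free energy (harmonic, 1 M) above the complex of the two partners at ωB97M-V/def2-TZVP//B3LYP-D3(BJ)/def2-SVP in the gas phase that comes to 28.1 kcal/mol. For the low modes I have a barrier in free energy (low modes after Grimme, 1 M) above the complex of the two partners at ωB97M-V/def2-TZVP//B3LYP-D3(BJ)/def2-SVP in the gas phase that comes to 26.9 kcal/mol.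

Where does the step lead? I find a -50.1 kcal/mol reaction energy in electronic energy between the minima at the two ends of the path at ωB97M-V/def2-TZVP//B3LYP-D3(BJ)/def2-SVP in the gas phase. I also have a -53.2 kcal/mol reaction energy in electronic energy between the minima at the two ends of the path at B3LYP-D3(BJ)/def2-SVP in the gas phase. The blind forecast of -58.0 kcal/mol for the reaction energy in electronic energy between the minima at the two ends of the path at ωB97M-V/def2-TZVP//B3LYP-D3(BJ)/def2-SVP in the gas phase was 7.9 kcal/mol too low.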